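`C/[C:5](=[N:8]\C1CC1)[N-:9][N+:4]#[C:6]C1OCCO1`

Same in both reactions: a methyl group on C5, a cyclopropyl ring on N8, and the open chain N8, C5, N9, N4, C6, with a formal minus on N9 and a formal plus on N4. The 1,3-dioxolan-2-yl member as drawn: `C/[C:5](=[N:8]\C1CC1)[N-:9][N+:4]#[C:6]C1OCCO1>>C[c:5]1[n:8](C2CC2)[c:6](C2OCCO2)[n:4][n:9]1`. The cyclopropyl member as drawn: `C/[C:5](=[N:8]\C1CC1)[N-:9][N+:4]#[C:6]C1CC1>>C[c:5]1[n:8](C2CC2)[c:6](C2CC2)[n:4][n:9]1`.

Reading the drawings: the two ends of the chain join, and C6-N8 forms. In the same step, C5-N8 drops to a single bond and N9-C5 gains double-bond character. C6-N4 is drawn triple in the reactant and double in the product. Each product is a five-membered ring with three nitrogens in it.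

The one thing that differs is the group on C6. In one reaction it is a 1,3-dioxolan-2-yl ring, whose attached carbon carries both ring oxygens; in the other it is a second cyclopropyl ring. That puts the change right on an atom that gains a bond, and on one end of C6-N4 as well.

Open questions for myself: what does the swap do to the barrier? How far has the new bond come at each saddle point? Where does each reaction end?

Energies now. The level is ωB97M-V/def2-TZVP//B3LYP-D3(BJ)/def2-SVP in the gas phase, the energies are given in electronic energy and a barrier is counted from the reactant at its lowest located minimum, unless something else is named. For the swap on C6, from the cyclopropyl member to the 1,3-dioxolan-2-yl member the barrier in electronic energy above the reactant at its lowest located minimum at ωB97M-V/def2-TZVP//B3LYP-D3(BJ)/def2-SVP in the gas phase goes up by 3.0 kcal/mol, from 2.8 kcal/mol to 5.8 kcal/mol.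

On to the saddle point of each member, beginning with the bond that forms at the atom carrying the group. A note for later: bond orders are Wiberg bond orders in the IAO basis, at B3LYP-D3(BJ)/def2-SVP. How far has C6-N8 come in each? The share of its change in bond order that C6-N8 has made at the transition state of the cyclopropyl member, 11%, and that at the transition state of the 1,3-dioxolan-2-yl member, 13%, are about the same. And where does each saddle point sit on its path? The transition state is early in both members.

Next, the other end of the step, with the two ring products. The reaction energy in electronic energy between the reactant and the product, each at its lowest located minimum at ωB97M-V/def2-TZVP//B3LYP-D3(BJ)/def2-SVP in the gas phase for the 1,3-dioxolan-2-yl member, -64.7 kcal/mol, is lower than that for the cyclopropyl member, -63.2 kcal/mol.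

Last, a second pair of barrier numbers to set beside the first pair. The barrier in electronic energy above the reactant at its lowest located minimum at B3LYP-D3(BJ)/def2-SVP in the gas phase for the cyclopropyl member, 4.5 kcal/mol, is lower than that for the 1,3-dioxolan-2-yl member, 6.8 kcal/mol.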